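Look at what sits on the reacting atoms in `C/[CH:4]=[N:7]\[NH:3][CH:9](O)[CH:8](C)O>>C[C@@H:4](/[N:7]=[NH+:3]\[CH-:9]O)[C@H:8](C)O`. On the left, C4 carries a methyl group and a double bond to N7. N7 is bonded to N3, which has one hydrogen and is joined to C9. C9 has a hydroxyl group and is bonded to C8, and C8 has a methyl group and a hydroxyl group of its own. The chain on the left runs C4, N7, N3, C9, C8. On the right, C8 hangs on C4 and keeps its methyl and hydroxyl groups, while the chain ends at C9, which still has its hydroxyl group. N3 now carries a formal positive charge and C9 a formal negative one. So the C9-C8 bond breaks, the C8-C4 bond forms, N7-N3 rises to a double bond and C4-N7 drops to a single bond, all in the same step.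

Anyone planning around a step like this asks two plain things. How high is the saddle point, and how far apart in energy are the two ends of the path? A third question comes straight behind them: how much do those answers depend on the level used?

The saddle point and the minima on both sides were optimised at B3LYP-D3(BJ)/def2-SVP, and each of the other levels is a single point on those geometries. Barriers are counted from the minimum at the reactant end of the path; unless something else is named they are given in electronic energy, in the gas phase, at B3LYP-D3(BJ)/def2-SVP. For the climb, the calculation has a barrier of 87.0 kcal/mol in electronic energy above the minimum at the reactant end of the path at B3LYP-D3(BJ)/def2-SVP in the gas phase. Beside it stands a reaction energy of 34.3 kcal/mol in electronic energy between the minima at the two ends of the path at B3LYP-D3(BJ)/def2-SVP in the gas phase.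

What do the two answers become with the dispersion term left off? The saddle point comes out with a barrier of 89.3 kcal/mol in electronic energy above the minimum at the reactant end of the path at B3LYP/def2-SVP//B3LYP-D3(BJ)/def2-SVP in the gas phase. The two ends come with a reaction energy of 35.9 kcal/mol in electronic energy between the minima at the two ends of the path at B3LYP/def2-SVP//B3LYP-D3(BJ)/def2-SVP in the gas phase. At B3LYP-D3(BJ)/def2-SVP, in electronic energy, the D3(BJ) dispersion term lowers the barrier, counted from the minimum at the reactant end of the path, by 2.3 kcal/mol.

Two further levels remain, each with its own name and each applied to the same structures. What do they make of this saddle point? Next in line comes a barrier of 92.8 kcal/mol in electronic energy above the minimum at the reactant end of the path at M06-2X/def2-TZVP//B3LYP-D3(BJ)/def2-SVP in the gas phase. With it goes a reaction energy of 37.0 kcal/mol in electronic energy between the minima at the two ends of the path at M06-2X/def2-TZVP//B3LYP-D3(BJ)/def2-SVP in the gas phase. Set against B3LYP-D3(BJ)/def2-SVP, M06-2X/def2-TZVP//B3LYP-D3(BJ)/def2-SVP raises the barrier, counted from the minimum at the reactant end of the path, by 5.8 kcal/mol, both in electronic energy in the gas phase.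

The remaining level closes the series, with a barrier of 92.1 kcal/mol in electronic energy above the minimum at the reactant end of the path at ωB97M-V/def2-TZVP//B3LYP-D3(BJ)/def2-SVP in the gas phase. For the two ends it has a reaction energy of 37.5 kcal/mol in electronic energy between the minima at the two ends of the path at ωB97M-V/def2-TZVP//B3LYP-D3(BJ)/def2-SVP in the gas phase. Set against B3LYP-D3(BJ)/def2-SVP, ωB97M-V/def2-TZVP//B3LYP-D3(BJ)/def2-SVP raises the barrier, counted from the minimum at the reactant end of the path, by 5.1 kcal/mol, both in electronic energy in the gas phase.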